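In `N#Cc1cccc([C:5](=[CH2:8])[N-:6][N+:4]#[C:3]c2ccccc2)c1>>N#Cc1cccc([C:5]2=[N:6][N:4]=[C:3](c3ccccc3)[CH2:8]2)c1`, the one bond to be made is C3-C8. No bond has to be broken outright. C3-N4 drops to a double bond, and C5-C8 drops to a single bond. The step drawn here, read from left to right, is a 1,5-electrocyclisation of an N-vinyl nitrile imine.

What is the molecule on the left? The reactant `[CH2:8]=[C:5]([N-:6][N+:4]#[C:3]c1ccccc1)c1cccc(C#N)c1` is an open chain, neutral overall, that carries two formal charges on neighbouring atoms: N6 is negative and N4 is positive. N6 has two neighbours, C5 and N4, each joined to it by a single bond.

What stands at the reacting atoms? C8 is the methylene end of the chain, a carbon with two hydrogens and a double bond to C5. C3 is the other end, and its two neighbours are N4 and a phenyl ring. C5 carries, besides C8 and N6, a benzene ring with a cyano group in the meta position.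

What is the molecule on the right? The product `N#Cc1cccc(C2=NN=C(c3ccccc3)C2)c1` is a five-membered ring with two neighbouring nitrogen atoms and no formal charge on any atom.

What becomes of the atoms that held the charges and the methylene end? N6-C5 rises to a double bond. C8 is now a ring methylene between C3 and C5, with a single bond to each.

The comparison is of electronic energies in the gas phase; the two levels differ in how the energy is computed, not in the structures: the geometries are those of B3LYP-D3(BJ)/def2-SVP; each reaction energy is taken between the reactant and the product, each at its lowest located minimum. From B3LYP/def2-SVP to B3LYP-D3(BJ)/def2-SVP this step's reaction energy goes from -39.4 kcal/mol to -41.3 kcal/mol: the reaction energy shifts by -1.9 kcal/mol. Among the 133 steps counted for this class, the shift has a median of -1.5 kcal/mol, eight of ten from -2.1 kcal/mol to -0.7 kcal/mol; this step, one of those counted, lies inside that span. As to a further step of the class, take 1.5 kcal/mol off the value at B3LYP/def2-SVP, and the result estimates that step's reaction energy at B3LYP-D3(BJ)/def2-SVP, give or take 0.8 kcal/mol (how far that span reaches from its median); it is the shift's spread that the margin measures: how near either level comes to the true value is another matter. On this step: -39.4 kcal/mol less 1.5 kcal/mol gives -40.9 kcal/mol, against -41.3 kcal/mol at B3LYP-D3(BJ)/def2-SVP; the difference, 0.4 kcal/mol, is inside the margin. With the geometries unchanged, a better level, ωB97M-V/def2-TZVP, gives this step a reaction energy of -51.6 kcal/mol.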